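`[CH:4]#[N+:1][O-:6].CC[C:8](C(C)(C)C)=[S:2]`

C8 carries an ethyl group and a tert-butyl group beside its double bond to S2, and C4 carries a single hydrogen beside its triple bond to N1: `[CH:4]#[N+:1][O-:6].CC[C:8](C(C)(C)C)=[S:2]>>CC[C@:8]1(C(C)(C)C)[O:6][N:1]=[CH:4][S:2]1`. Notes on the two molecules. The first is the parent nitrile oxide, a chain of three atoms running C4, N1, O6, with a formal plus charge on N1 and a formal minus charge on O6. The second is a thioketone, with S2 bare at the end of its double bond. Its tert-butyl group puts a quaternary carbon right next to C8, and its ethyl group puts a methylene there. Now the changes. The sulfur end of the thioketone attacks the carbon end of the nitrile oxide, and C4-S2 forms. The oxygen end of the nitrile oxide goes to the thiocarbonyl carbon, and O6-C8 forms. C4-N1 drops to a double bond, S2-C8 drops to a single bond, and the formal charges on N1 and O6 are gone. The new ring has five atoms: C8 now bears O6 and S2, and C4 now bears S2. C8 is a new stereocentre, drawn as one configuration.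

For this reaction's class there is a card (the numbers of one class's reactions, counted together), made from 34 reactions that we computed ourselves; as drawn, each is a 1,3-dipolar cycloaddition of a nitrile oxide to a thiocarbonyl group; they all pair a nitrile oxide with a thioaldehyde whose thioformyl group stands on a saturated carbon or an aromatic ring, or a thioketone; in all they have 11 to 21 non-hydrogen atoms. Measured from the separated molecules, every barrier here is an electronic energy at ωB97M-V/def2-TZVP//B3LYP-D3(BJ)/def2-SVP in the gas phase. The card's barriers have a median of 3.5 kcal/mol; eight of ten lie between 1.7 kcal/mol and 5.5 kcal/mol. For a member left out, the estimate by the others' median lies 1.2 kcal/mol from its calculated barrier on the mean; it comes within two kcal/mol for 79% of the members. Made without this reaction, the estimate is 3.5 kcal/mol. Computed, this reaction's barrier comes to 4.8 kcal/mol. The range of eight in ten of the card's barriers has this one inside it. By 1.3 kcal/mol the estimate is too low: a miss about as large as the card's mean error, 1.2 kcal/mol. At the saddle point, eight of ten of the card's reactions show C4-S2 at 2.35 Å to 2.49 Å; estimate 2.43 Å, calculation 2.44 Å; eight of ten of the card's reactions show O6-C8 at 2.34 Å to 2.57 Å; estimate 2.49 Å, calculation 2.42 Å.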